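At the reactant end of the path, before any bond has started to change, there are two molecules on the page, and the whole step as drawn is `COC(=O)[c:8]1c(=O)o[cH:6][cH:2][cH:7]1.c1cc([CH:4]=[CH2:3])co1>>COC(=O)[C@:8]12C(=O)O[C@H:6]([CH:2]=[CH:7]1)[CH2:3][C@@H:4]2c1ccoc1`. As drawn, from left to right, this step is a Diels-Alder reaction of a 2-pyrone with an alkene.

The ring partner is `COC(=O)[c:8]1c(=O)o[cH:6][cH:2][cH:7]1`. Walk round its six ring atoms: C8, then the ring carbonyl carbon, then the ring oxygen, then C6, C2 and C7, and back to C8. Written out with localised double bonds, this ring has C8-C7 and C2-C6 as its two carbon-carbon double bonds, with the single bond C7-C2 between them. C8 carries the methyl ester group and is also bonded to the ring carbonyl carbon, so this reacting atom has two carbonyl groups directly on it and bears no hydrogen. C6, at the other reacting end, carries one hydrogen and is bonded to the ring oxygen. C2 and C7 each carry one hydrogen.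

The other partner is `c1cc([CH:4]=[CH2:3])co1`, a furan ring with a vinyl group on a ring carbon that is not bonded to the furan oxygen. The double bond of that vinyl group is C4-C3. C4 carries the furan ring and one hydrogen, and C3 is a methylene end with two hydrogens.

Reading across the arrow, two bonds form: C8-C4 and C6-C3. No bond is drawn as breaking. C8-C7 drops to a single bond, C2-C6 drops to a single bond, and C4-C3 drops to a single bond. C7-C2 rises to a double bond.

The product is `COC(=O)[C@:8]12C(=O)O[C@H:6]([CH:2]=[CH:7]1)[CH2:3][C@@H:4]2c1ccoc1`, a bicycle with C8 and C6 as its bridgeheads and three bridges of two atoms each: C7 and C2; C4 and C3; the ring carbonyl carbon and the ring oxygen. C8 is now a quaternary carbon, holding the ester group, the ring carbonyl carbon, C7 and C4. Next to it, C4 holds the furan ring and one hydrogen. C3 is a methylene group between C4 and C6. C6 holds the ring oxygen, C2, C3 and one hydrogen. The structure as drawn has three stereocentres, at C8, C6 and C4, and the furan ring and the ester group are drawn unchanged.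

Energies are electronic, at B3LYP-D3(BJ)/def2-SVP in the gas phase, counted from the complex of the two partners; how far a bond has come means the share made of its change in Wiberg bond order between the path's two ends. 21.4 kcal/mol is the barrier, -13.1 kcal/mol the reaction energy. At the saddle point C8-C4 measures 2.55 Å (bond order 0.21) and C6-C3 measures 1.99 Å (bond order 0.50). At the saddle point the two forming bonds have come 37% of their way on the mean; its class, 181 steps computed alike, has a median of 40%, with eight of ten from 37% to 43%: this step lies at the lower edge of that span, within a point of its end. Halved at the median of their reaction energies, -14.4 kcal/mol, these steps show a median of 40% at the saddle points of the more downhill half and of 41% in the other half: within a point of each other: in this class the two halves do not part; this step is of the less downhill half. Three classes, computed alike and ordered by their median reaction energies, each with that median and, behind it, the median of how far the bonds have come at its saddle points: a 1,3-dipolar cycloaddition of an azide to an alkyne, 204 steps: -66.6 kcal/mol, 22%; this step's class, 181 steps: -14.4 kcal/mol, 40%; a loss of dinitrogen from a diazirine to a carbene, 59 steps: +3.0 kcal/mol, 39%. A next step of this step's class has 3 points to allow for around the class's median: eight of ten or more of its steps keep within that. This step's reaction energy is better taken from ωB97M-V/def2-TZVP, which on the same geometries gives -21.9 kcal/mol. At ωB97M-V/def2-TZVP the median reaction energy for this step's class would be about -21 kcal/mol in place of -14.4 kcal/mol. At ωB97M-V/def2-TZVP the median reaction energy for the loss of dinitrogen from a diazirine to a carbene would be about -2 kcal/mol in place of +3.0 kcal/mol, so over half of the steps counted for it are downhill, not uphill.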